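`CO[C:2]1=[C:6](OC(C)C)[CH2:1][S:7](=O)(=O)[CH2:8]1>>CO[C:2]([C:6](OC(C)C)=[CH2:1])=[CH2:8].O=[S:7]=O`

`CO[C:2]1=[C:6](C(F)(F)F)[CH2:1][S:7](=O)(=O)[CH2:8]1>>CO[C:2]([C:6](C(F)(F)F)=[CH2:1])=[CH2:8].O=[S:7]=O`

The pair shown is made of two reactions of a single class: from left to right as drawn, a cheletropic loss of sulfur dioxide from a 3-sulfolene to a diene each time.

The isopropoxy member and the trifluoromethyl member share one frame. On the left-hand side of each stands a single molecule, a five-membered ring of C1, C6, C2, C8 and S7, with a methoxy group on C2 and two oxygens on S7. On the right-hand side of each stand two molecules, an open-chain diene and sulfur dioxide. Between the two sides, C1-S7 and C8-S7 are gone, so the ring is open and S7 stands apart from the carbon chain with its two oxygens. No bond joins a pair of atoms that was unbonded on the left. C1-C6 rises to a double bond, as does C2-C8, and C6-C2 drops to a single bond. C1 and C8 are the methylene ends of the diene. The one group that is changed is the substituent on C6: isopropoxy, bound through its oxygen, in the isopropoxy member; trifluoromethyl, bound through its carbon, in the trifluoromethyl member. On the left-hand side it sits on C6, an atom whose bonds change, next to C1, which is bonded to S7. On the right-hand side it sits on the same atom, now an inner carbon of the diene, next to the methylene end C1.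

For both members the reaction energy is taken between the separate, relaxed molecules of the two sides, right-hand side less left-hand side; reaction energies are ranked with their signs, the more negative being the lower, and not ranked at 1.0 kcal/mol or less apart; the same structures, those optimised in the gas phase, are used in both media; the reaction energies compared are electronic ones, from the single level B3LYP-D3(BJ)/def2-SVP.

In the gas phase the reaction energy of the isopropoxy member is 2.4 kcal/mol and that of the trifluoromethyl member 3.0 kcal/mol; neither is named as the lower, since 0.6 kcal/mol is too close to call.

In a conductor-like polarizable continuum model of acetonitrile, 4.8 kcal/mol is computed as the reaction energy of the isopropoxy member, 8.2 kcal/mol as that of the trifluoromethyl member: the isopropoxy member is lower in reaction energy by 3.4 kcal/mol.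

Run the trifluoromethyl member's reaction forwards and the isopropoxy member's backwards, on paper: the energy of that exchange is the trifluoromethyl member's reaction energy less the isopropoxy member's.

From the gas phase to the conductor-like model of acetonitrile, +2.4 kcal/mol is the shift of the isopropoxy member's reaction energy and +5.2 kcal/mol that of the trifluoromethyl member's; that takes the difference from +0.6 kcal/mol to +3.4 kcal/mol: a change of 2.8 kcal/mol.

Within the class (365 counted pairs from 285 reactions), the median sizes are 3.2 kcal/mol for the shift of a reaction energy and 0.5 kcal/mol for the change of a difference; in eight pairs out of ten the change stays at 0.9 kcal/mol or less; a lower member can be named in the gas phase in 269 pairs: in the conductor-like model of acetonitrile the same member is lower in 258, the other in none, and the call is too close in 11; this pair was itself counted.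

On a further pair from this class, the difference in the gas phase is kept as the estimate in the conductor-like model of acetonitrile, with 0.9 kcal/mol either way covering eight cases out of ten; the lower member stays the lower in 258 of 269 pairs that can be ranked; single reaction energies are shifted at least twice as much, 3.2 kcal/mol against 0.5 kcal/mol in the median; the counts compare one setting with the other and give no verdict on the continuum model.

This pair: a change of 2.8 kcal/mol in the difference, outside the 0.9 kcal/mol that covers eight pairs in ten; and a ranking is possible in the conductor-like model of acetonitrile (the isopropoxy member lower) but not in the gas phase.

How often such an estimate holds was counted on some computed cases of the class; for further cases it may hold less often.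

With the geometries unchanged, a better level, ωB97M-V/def2-TZVP, gives gas-phase reaction energies of +11.2 kcal/mol for the isopropoxy member and +12.8 kcal/mol for the trifluoromethyl member. By those values the isopropoxy member has the lower reaction energy.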